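Notes to self on the carbamoyl shift in `NC(=O)OC1(O)CO1`. What the forecaster could see: the two drawn structures, the list of bonds that change, and the method. What it could not see: any number from the calculation.

The structures first. The whole step is `N[C:3](=O)[O:6][C:1]1(O)C[O:9]1>>N[C:3](=O)[O:9]C[C:1](O)=[O:6]`. In the reactant, C1 is a carbon of the three-membered ring and carries a hydroxyl group. C1 is also bonded to O6, and O6 is bonded to the acyl carbon C3. O9 is the ring oxygen. On the way to `N[C:3](=O)[O:9]C[C:1](=[O:6])O`, C3-O9 forms, C3-O6 breaks, and C1-O9 breaks. C1-O6 rises to a double bond, so C1 ends as the carbon of a carboxylic acid. The reacting atoms C3, O6, C1 and O9 make a ring of four atoms at the transition state.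

Now the forecast. The forecaster reasoned that the carbamoyl group would hop from O6 to O9 through this four-membered arrangement. It expected a weak nucleophile in the ring oxygen and a tight four-membered ring. The forecaster argued that three bonds would have to reorganize at once, with no proton relay from the hydroxyl group. The forecaster thought that the amino group on C3 would deactivate C3 toward attack and add something to the barrier. On geometry, the forecaster pictured the acyl carbon roughly midway between its two oxygens, so that both of its changing bonds should be stretched to like lengths. The forecaster judged that the release of energy would pull the structure toward the reactant side, but that the four-membered geometry would keep it close to symmetric. Its guess for the transition state was central.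

Then the geometry from the calculation. The saddle point has a single imaginary frequency of 362i cm-1 and shows lengths of 2.15 Å for C3-O9 and 1.58 Å for C3-O6 and 2.05 Å for C1-O9 at the transition state. For reference, the starting values are C3-O6 at 1.36 Å at the reactant end of the path and C1-O9 at 1.39 Å. A note on definitions: charges are IAO charges and bond orders are Wiberg bond orders in the IAO basis, at B3LYP-D3(BJ)/def2-SVP. How far has each bond come? C1-O9 has made 74% of its change in bond order at the transition state, C3-O6 has made 40% of its change in bond order, and C3-O9 has made 20% of its change in bond order. On the sequence, along the path C1-O9 changes before C3-O9, and along the path C3-O6 lags behind C1-O9. O9 carries -0.41 e on O9 at the reactant end of the path and -0.61 e on O9 at the transition state. The path runs in one stage.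

The energies need a convention: unless something else is named, an energy here is an electronic energy at ωB97M-V/def2-TZVP on geometries from B3LYP-D3(BJ)/def2-SVP in the gas phase, and a barrier is counted from the minimum at the reactant end of the path. The calculation gives a barrier of 42.4 kcal/mol in electronic energy above the minimum at the reactant end of the path at ωB97M-V/def2-TZVP//B3LYP-D3(BJ)/def2-SVP in the gas phase. It also gives a reaction energy of -25.8 kcal/mol in electronic energy between the minima at the two ends of the path at ωB97M-V/def2-TZVP//B3LYP-D3(BJ)/def2-SVP in the gas phase.

Verdicts, item by item. On the climb: the blind forecast of 35.0 kcal/mol for the barrier in electronic energy above the minimum at the reactant end of the path at ωB97M-V/def2-TZVP//B3LYP-D3(BJ)/def2-SVP in the gas phase came out 7.4 kcal/mol too low. On the new bond to C3: the blind forecast of 1.90 Å for C3-O9 at the transition state came out 0.25 Å too short. On the old bond to C3: the forecast of 1.85 Å for C3-O6 came out 0.27 Å too long. On the place of the saddle point along the path: the blind forecast that the transition state would be central holds: the transition state is central.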